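The reaction under discussion is drawn as `C[C:2](Cl)=[C:3]=O.CC(C)[CH:6]=[O:4]>>CC(C)[C@@H:6]1[C@@:2](C)(Cl)[C:3](=O)[O:4]1`. C2 of the ketene carries a methyl group and a chlorine atom and is doubly bonded to C3, and C3 in turn carries a doubly bonded oxygen and no other substituent. The partner is an aldehyde: C6 carries one hydrogen and an isopropyl group and is doubly bonded to O4. The branch point of the isopropyl group stands directly next to C6, while the chlorine and the methyl group stand directly on C2.

Which atoms have to be joined to reach the product? The product as drawn holds a four-membered ring of three carbons and one oxygen. Going round it one meets C2, C3, O4 and C6, and then C2 again. Each reactant thus supplies two adjacent ring atoms: C2 and C3 from the ketene, C6 and O4 from the aldehyde. The oxygen on C3 stays outside the ring and remains doubly bonded, so C3 ends as the carbonyl carbon of a cyclic ester, with O4 as its ring oxygen. The new bond C2-C6 joins the substituted ketene carbon to the aldehyde carbon, and the new bond C3-O4 joins the other ketene carbon to the aldehyde oxygen. C2 ends with four different substituents: methyl, chlorine, C3 and C6. C6 likewise ends with four: hydrogen, isopropyl, O4 and C2. The product is drawn with a defined configuration at both centres, whereas neither reactant has a stereocentre.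

The drawing thus fixes what connects to what; the height of the barrier has to come from the calculation.

Energies are electronic, at B3LYP-D3(BJ)/def2-SVP; the barrier is counted from the complex of the two partners; each number in a solvent rests on single points at the gas-phase geometries and is set against the gas phase; 0.5 kcal/mol or less counts as about the same. The calculation finds a barrier of 22.3 kcal/mol in the gas phase. The conductor-like model lowers the barrier by 1.2 kcal/mol in acetonitrile and lowers it by 0.6 kcal/mol in toluene. SMD lowers the barrier by 1.6 kcal/mol in acetonitrile and lowers it by 0.8 kcal/mol in toluene. For each solvent the two continuum models, the conductor-like one and SMD, give barriers within 0.5 kcal/mol of each other. Charges are IAO charges. The labelled atoms are the ketene carbons C2 and C3 and the aldehyde carbon and oxygen C6 and O4: the new bond C2-C6 forms, the new bond C3-O4 forms, C2-C3 drops to a single bond, and C6-O4 drops to a single bond. The labelled atoms bear about as much charge, whatever its sign, at the transition state as at the reactant end of the path. In every 100 steps computed alike whose labelled atoms bear about as much charge, signs aside, at the transition state, acetonitrile in the conductor-like model lowers the barrier in 55, raises it in 12 and leaves it about the same in 33: this step belongs to the 55 with the lower barrier; in SMD acetonitrile lowers this step's barrier.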